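Question: which bonds are new and which are gone when the two molecules on the left of `[CH2:6]=[O+:8][O-:9].C[C:7]1=[CH:4]CCCC1=O>>C[C@@:7]12C(=O)CCC[C@@H:4]1[CH2:6][O:8][O:9]2` combine? In the six-membered ring of `C[C:7]1=[CH:4]CCCC1=O`, C7 carries a methyl group and is bonded to the ketone carbon, while C4 carries one hydrogen and is bonded to a ring methylene. In `[CH2:6]=[O+:8][O-:9]`, C6 is a methylene end double-bonded to O8, which bears a formal positive charge, and the terminal O9 bears a formal negative charge. As drawn, from left to right, this step is a 1,3-dipolar cycloaddition of a carbonyl oxide to an alkene. The right side holds one molecule, `C[C@:7]12[O:9][O:8][CH2:6][C@H:4]1CCCC2=O`. C6-C4 is a new bond, and O9-C7 is a new bond. C6-O8 drops to a single bond, and C4-C7 drops to a single bond. No pair of atoms bonded on the left is fully parted on the right. O8 and O9 carry no formal charge in the product. A five-membered ring of C4, C6, O8, O9 and C7 now shares the C4-C7 bond with the six-membered ring. C7 is bonded to the methyl carbon, the ketone carbon, C4 and O9, and C4 to its hydrogen, the ring methylene, C6 and C7. Both are drawn with a defined configuration. The geometries come from B3LYP-D3(BJ)/def2-SVP and stay the same at both levels; the energies are electronic, in the gas phase; each reaction energy is taken between the separate, relaxed molecules of the two sides. For this step the calculation gives a reaction energy of -60.4 kcal/mol at B3LYP-D3(BJ)/def2-SVP and of -52.8 kcal/mol at B3LYP-D3(BJ)/def2-TZVP: a shift of +7.6 kcal/mol. Among the 241 steps counted for this class, the median shift is +7.1 kcal/mol and eight of ten fall between +6.5 kcal/mol and +8.1 kcal/mol; this step, one of those counted, lies inside that span. Given a further step of the class, the reaction energy at B3LYP-D3(BJ)/def2-TZVP is estimated as the one at B3LYP-D3(BJ)/def2-SVP plus 7.1 kcal/mol; 1.0 kcal/mol is the margin, that span's farthest reach from its median; that margin is on the change of level alone. For this step the rule yields -60.4 kcal/mol plus 7.1 kcal/mol, that is -53.3 kcal/mol, where B3LYP-D3(BJ)/def2-TZVP gives -52.8 kcal/mol, a gap of 0.5 kcal/mol, inside the margin. This step's reaction energy is better taken from ωB97M-V/def2-TZVP, which on the same geometries gives -65.2 kcal/mol.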